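We begin at the reactant end of the path, where every bond stands as drawn on the left. The step reads `C[Si](C)(C)Oc1cccc[c:7]1[N+:1]#[C-:6]>>C[Si](C)(C)Oc1cccc[c:7]1[C:6]#[N:1]`. The step drawn here, read from left to right, is a rearrangement of an isocyanide to a nitrile.

The reactant is a benzene ring with two substituents on neighbouring ring carbons. One of these carbons, C7, carries the isocyano group through its nitrogen atom, N1. The terminal atom of that group, C6, is a carbon that carries no further substituent. As drawn, N1 bears a formal positive charge and C6 a formal negative charge, and a triple bond joins the two atoms. The ring carbon next to C7 carries an oxygen atom, and this oxygen is bonded to a silicon atom with three methyl groups, which makes the second substituent a trimethylsilyloxy group. The four remaining ring carbons each carry a hydrogen atom.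

Now the right-hand side. The benzene ring and the trimethylsilyloxy group are drawn there as they were on the left, on the same ring carbon. C7 carries a cyano group, attached through its carbon atom, C6, and N1 is the terminal atom of that group. Neither of the two atoms bears a formal charge in the product. A triple bond joins them on this side of the arrow as well, so the two atoms remain bonded to each other in the product.

Setting the two structures side by side, two bonds change, and both of them are bonds to C7. C7-C6 forms. C7-N1 breaks. One bond forms and one breaks, and the molecule stays a single species with the same atoms on both sides of the arrow. At the reacting atoms, the groups are few: C7 sits in the ring, flanked by the carbon that bears the trimethylsilyloxy group and by a carbon that bears a hydrogen atom, while C6 and N1 have only each other and C7 as bonding partners. The carbon-oxygen and oxygen-silicon bonds of the substituent are drawn alike on both sides.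

How far a bond has come means the share that it has made of its change in Wiberg bond order between the path's two ends; energies are electronic, at B3LYP-D3(BJ)/def2-SVP, in the gas phase, counted from the minimum at the reactant end of the path. The step has a barrier of 41.0 kcal/mol and a reaction energy of -20.4 kcal/mol. At the saddle point C7-C6 measures 1.61 Å (bond order 0.72) and C7-N1 measures 1.81 Å (bond order 0.43). On the mean the two forming and breaking bonds have come 63% of their way at the saddle point; the 195 steps of its class computed alike show a median of 61%, eight of ten between 53% and 62%: this step lies at the upper edge of that span, within a point of its end. Taken class by class, 87 classes computed alike: the classes' saddle points lie at a median of 27% in the third with the most downhill median reaction energies (-107.9 kcal/mol to -31.5 kcal/mol), 39% in the middle third, 51% in the third at the uphill end (-9.5 kcal/mol to +39.7 kcal/mol); this step's class, at -19.3 kcal/mol, belongs to the middle third; for related steps textbooks know this direction, the more downhill the earlier the saddle point, as the Hammond postulate. Within 8 points of the median of this step's class: there lie eight of ten or more of its steps, and so much a next step of the class has to allow for.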